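The groups on and next to the reacting atoms can be read straight off the drawing: `Clc1cccc([C:3]([CH:4]=[C:8]=[O:9])=[O:7])c1.C1C[C:1](=[O:5])C1>>Clc1cccc([C:3]2=[CH:4][C:8](=[O:9])[O:5][C:1]3(CCC3)[O:7]2)c1`. The step drawn here, read from left to right, is a [4+2] cycloaddition of an alpha-oxoketene with a carbonyl compound to a 1,3-dioxin-4-one.

The left side holds two molecules. The first, `[O:9]=[C:8]=[CH:4][C:3](=[O:7])c1cccc(Cl)c1`, has a ketone carbon, C3, with its oxygen O7, and C3 bears a phenyl ring with a chlorine in the meta position. C4 is the carbon between the ketone and the ketene end, and it carries one hydrogen. The ketene end is C8, with its oxygen O9. The second molecule, `[O:5]=[C:1]1CCC1`, is cyclobutanone, a ketone whose carbonyl group belongs to a four-membered ring of carbons. Its carbonyl carbon is C1 and its oxygen is O5.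

The right side holds one molecule, `[O:9]=[C:8]1[CH:4]=[C:3](c2cccc(Cl)c2)[O:7][C:1]2(CCC2)[O:5]1`, which contains a new six-membered ring with two oxygens in it. Two new bonds tie the partners together. O7-C1 forms between the ketone oxygen of the ketene partner and the carbonyl carbon of cyclobutanone. C8-O5 forms between the ketene end and the cyclobutanone oxygen. In the drawing, C1-O5 drops to a single bond, O7-C3 drops to a single bond and C4-C8 drops to a single bond, while C3-C4 rises to a double bond. C1 is now the spiro centre shared by both rings and carries O5 and O7. C8 now carries O5 beside its carbonyl oxygen O9, as the carbonyl carbon of a cyclic ester. The chlorophenyl ring sits on C3, an alkene carbon of the new ring.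

Everything here is at B3LYP-D3(BJ)/def2-SVP in the gas phase, the geometries and harmonic frequencies too; throughout this class two molecules become one; both reaction energies are differences between the separate, relaxed molecules of the two sides, product side less reactant side; 298.15 K, every species an ideal gas at 1 atm. For this step the calculation gives a reaction energy of -30.7 kcal/mol in electronic energy and of -10.6 kcal/mol in free energy: its correction is +20.1 kcal/mol. +16.5 kcal/mol is the entropy term by itself: two freely moving molecules have become one, which trades translation and rotation for vibration; zero-point energy and thermal enthalpy make up the other +3.6 kcal/mol of the correction. Over 22,021 computed steps of every class in which two molecules become one (up to 28 non-hydrogen atoms), the correction has a median of +18.1 kcal/mol, and four in five lie between +16.1 kcal/mol and +19.7 kcal/mol; without a class to go by, the estimate is the electronic reaction energy plus 18.1 kcal/mol, give or take 2.0 kcal/mol. That margin comes from the classes counted, most of them cycloadditions, and does not hold for every class: many steps that join two molecules add only about 15 kcal/mol. Among 473 counted steps of this class the median correction is +19.7 kcal/mol; +18.8 kcal/mol to +20.5 kcal/mol holds four in five; this step lies inside that range. The finer rule puts the reaction energy in free energy of a further step of the class at its electronic reaction energy plus 19.7 kcal/mol, margin 0.9 kcal/mol (how far that range reaches from its median); it is the correction's spread that the margin measures: how accurate the reaction energy is at this level is another matter. The coarser rule, worked on this step, gives -12.6 kcal/mol where the calculation has -10.6 kcal/mol: 2.0 kcal/mol apart, inside the coarser rule's margin of 2.0 kcal/mol. The class's rule on this step: -30.7 kcal/mol plus 19.7 kcal/mol gives -11.0 kcal/mol, 0.4 kcal/mol from the computed -10.6 kcal/mol, inside the class's margin of 0.9 kcal/mol; the nearer estimate is the class's.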